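Question: how does the step `CO[B-:9](OC)([CH2:2]OC(C)=O)[O:1][OH:5]>>CO[B-:9](OC)([O:1][CH2:2]OC(C)=O)[OH:5]` run, in what sequence do its bonds change, and how high is its barrier?

Start at the reactant end, `CO[B-:9](OC)([CH2:2]OC(C)=O)[O:1][OH:5]`, with every bond still as drawn. Boron B9 carries a formal negative charge and four groups: two methoxy groups, the methylene carbon C2 and the peroxide oxygen O1. C2 also bears the oxygen of an acetate ester, and O1 is joined to the hydroxyl oxygen O5.

At the product end stands `CO[B-:9](OC)([O:1][CH2:2]OC(C)=O)[OH:5]`. There B9 again carries the formal negative charge and four groups: the two methoxy groups, O1 and O5, the latter now a hydroxyl group on boron. O1 links B9 to C2, and C2 keeps its ester oxygen. Two bonds form, C2-O1 and B9-O5. Two bonds break, C2-B9 and O1-O5. The methylene carbon thus moves from boron to oxygen, and the hydroxyl oxygen moves from oxygen to boron.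

The step drawn here, read from left to right, is a 1,2-shift of a carbon group from boron to oxygen in the hydroperoxide adduct of a boronic ester or a borane, the kind of step met in its oxidation.

The answer now follows the path from the reactant end. What follows is electronic energy at B3LYP-D3(BJ)/ma-def2-SVP (with p functions on hydrogen) in a conductor-like polarizable continuum model of water, with each barrier counted from the minimum at the reactant end of the path, wherever nothing else is named; the geometries were optimised in that medium too. The bond orders are of Wiberg's kind, in the IAO basis and the charges are IAO charges.

The atoms to look at are C2, O1, O5 and B9. 2% of the way along the stretch of the path in which the bonds change, the electronic energy at B3LYP-D3(BJ)/ma-def2-SVP (with p functions on hydrogen) in a conductor-like polarizable continuum model of water lies 10.5 kcal/mol above the minimum at the reactant end of the path; C2-O1 measures 2.28 Å (bond order 0.07), B9-O5 measures 2.63 Å (0.02), C2-B9 measures 1.73 Å (0.74), O1-O5 measures 1.63 Å (0.86).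

Where does the transition state lie? 14% of the stretch of the path in which the bonds change lies before the transition state.

How high does the path reach there? The calculation finds a barrier of 20.1 kcal/mol above the minimum at the reactant end of the path, in electronic energy at B3LYP-D3(BJ)/ma-def2-SVP (with p functions on hydrogen) in a conductor-like polarizable continuum model of water. Beside it stands a barrier of 31.8 kcal/mol above the minimum at the reactant end of the path, in electronic energy at ωB97M-V/def2-TZVP//B3LYP-D3(BJ)/ma-def2-SVP (with p functions on hydrogen) in a conductor-like polarizable continuum model of water.

How far have the four bonds come at that point? The four forming and breaking bonds have made 32% of their change in bond order at the transition state, on average: by that measure (under 40% early, over 60% late) it is early; where it lies on the way, in per cent of the stretch, is another measure.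

Which of the two bonds at C2 has gone further there? At the transition state, C2-B9 is further along than C2-O1.

Which of the two bonds at O5 has gone further there? At the transition state, B9-O5 is less advanced than O1-O5.

Do the bonds change together or one after the other? Along the path C2-B9 changes before B9-O5, and along the path B9-O5 lags behind O1-O5. The path runs in two stages through a single transition state, with no minimum between them.

At what point of the stretch does each bond reach the midpoint of its change? O1-O5 has made half of its change by 14% of the stretch of the path in which the bonds change, and C2-B9 has made half of its change by 15% of that stretch. C2-O1 has made half of its change by 25% of that stretch, and B9-O5 has made half of its change by 86% of that stretch.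

The bonds to look at now are C2-O1 and B9-O5. 75% of the way along the stretch of the path in which the bonds change, the electronic energy at B3LYP-D3(BJ)/ma-def2-SVP (with p functions on hydrogen) in a conductor-like polarizable continuum model of water lies 52.2 kcal/mol below the minimum at the reactant end of the path; C2-O1 measures 1.38 Å (bond order 1.01), B9-O5 measures 2.38 Å (0.28), C2-B9 measures 2.35 Å (0.02), O1-O5 measures 2.71 Å (0.02).

At 75% of that stretch the path is not yet at its end: the energy there lies 36.4 kcal/mol above the minimum at the product end of the path. For the whole step the calculation has a -88.6 kcal/mol reaction energy between the minima at the two ends of the path, in electronic energy at B3LYP-D3(BJ)/ma-def2-SVP (with p functions on hydrogen) in a conductor-like polarizable continuum model of water.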